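`C[C:1]1=[CH:4][S:6][C@@H:2]1Br>>C/[C:1]([CH:4]=[S:6])=[CH:2]\Br`

`CC(C)O[C@@H:2]1[C:1](C)=[CH:4][S:6]1>>CC(C)O/[CH:2]=[C:1](\C)[CH:4]=[S:6]`

As drawn, from left to right, either reaction is a four-electron ring opening of a 2H-thiete.

What stays the same in both reactions is the skeleton: each starting material is a four-membered ring of three carbons and one sulfur, with one carbon-carbon double bond in the ring. Going round the ring, C1 carries a methyl group and is double-bonded to C4, C4 is bonded to S6, S6 is bonded to C2, and C2 is bonded back to C1. In the bromo member and the isopropoxy member alike, S6-C2 breaks and the ring opens. In the same step, S6-C4 rises to a double bond, C1-C2 rises to a double bond, and C4-C1 drops to a single bond. The one group that changes sits directly on C2, an atom of the breaking bond: a bromine atom in the bromo member, an isopropoxy group attached through its oxygen in the isopropoxy member. Each product is an open chain, with C1 bearing the methyl group, C4 ending in sulfur, and C2 carrying the changed group.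

Both levels use one set of geometries, optimised at B3LYP-D3(BJ)/def2-SVP; the kind of energy and the medium stay the same throughout: electronic energy, in the gas phase; a barrier means, for both members, the height above the reactant at its lowest located minimum; two barriers that lie 1.0 kcal/mol or less apart count as too close to call.

At B3LYP/def2-SVP the barrier is 19.6 kcal/mol for the bromo member and 8.3 kcal/mol for the isopropoxy member, a gap of 11.3 kcal/mol with the isopropoxy member as the lower.

The barriers at B3LYP-D3(BJ)/def2-SVP are 19.6 kcal/mol for the bromo member and 8.8 kcal/mol for the isopropoxy member; between the two lies a gap of 10.8 kcal/mol, the isopropoxy member being the lower.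

Between B3LYP/def2-SVP and B3LYP-D3(BJ)/def2-SVP the two barriers move by 0.0 kcal/mol (the bromo member) and +0.5 kcal/mol (the isopropoxy member); the gap, the isopropoxy member's barrier less the bromo member's, goes from -11.3 kcal/mol to -10.8 kcal/mol: a move of 0.5 kcal/mol.

Across 54 counted pairs of 45 reactions in this class, barriers move by 0.5 kcal/mol in the median, gaps by 0.2 kcal/mol, each taken without its sign; in eight of ten pairs the gap moves by 0.6 kcal/mol at most; where the gap is called at B3LYP/def2-SVP, in 38 pairs, the order holds at B3LYP-D3(BJ)/def2-SVP in 37, turns in none and is too close to call in 1; this pair is among those counted.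

When a further pair of the class is taken up, the gap at B3LYP-D3(BJ)/def2-SVP is usually found within 0.6 kcal/mol of the gap at B3LYP/def2-SVP; a barrier by itself moves by 0.5 kcal/mol in the median, at least twice as far as a gap (0.2 kcal/mol); none of these numbers says how accurate either level is.

This pair's own move of the gap, 0.5 kcal/mol, lies within the 0.6 kcal/mol that covers eight cases of ten; the order of the two holds, with the isopropoxy member the lower at B3LYP/def2-SVP as at B3LYP-D3(BJ)/def2-SVP.

How often such an estimate holds was counted on some computed cases of the class; for further cases it may hold less often.

With the geometries unchanged, a better level, ωB97M-V/def2-TZVP, gives barriers of 26.6 kcal/mol for the bromo member and 14.4 kcal/mol for the isopropoxy member.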